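`C1CCN([C:6]([CH2:3][CH2:7][CH:9]=[CH2:1])=[CH2:2])C1`

Two sigma bonds carry this step: C1-C2 forms and C7-C3 breaks. Around them the double bonds change places. C1-C9 drops to a single bond and C9-C7 rises to a double bond. On the side that bears nitrogen, C6-C2 drops to a single bond and C3-C6 rises to a double bond. The labelled reaction is `C1CCN([C:6]([CH2:3][CH2:7][CH:9]=[CH2:1])=[CH2:2])C1>>C1CCN([C:6](=[CH2:3])[CH2:2][CH2:1][CH:9]=[CH2:7])C1`. C6 holds the pyrrolidine nitrogen throughout, and nitrogen takes no part in the list of changing bonds. Read without labels, the reactant `C=CCCC(=C)N1CCCC1` and the product `C=CCCC(=C)N1CCCC1` are the same molecule, so the rearrangement is degenerate as drawn.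

At the saddle point the reacting atoms C1, C2, C6, C3, C7 and C9 form a ring of six atoms, and the optimised structure has it as a boat. The saddle point and the minima on both sides were optimised at B3LYP-D3(BJ)/def2-SVP; every other level treated below is a single point on those geometries.

How high is the barrier at the level of the geometries, and by how much do the other levels shift it? A convention is needed here: what follows is electronic energy at B3LYP-D3(BJ)/def2-SVP in the gas phase wherever nothing else is named, with each barrier counted from the reactant at its lowest located minimum. For the boat saddle point the calculation finds a barrier in electronic energy above the reactant at its lowest located minimum at B3LYP-D3(BJ)/def2-SVP in the gas phase that comes to 36.5 kcal/mol. The two sides are linked by a 0.0 kcal/mol reaction energy in electronic energy between the separate, relaxed molecules of the two sides at B3LYP-D3(BJ)/def2-SVP in the gas phase.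

What part of that barrier belongs to the dispersion term? In the computed decomposition, at B3LYP-D3(BJ)/def2-SVP, in electronic energy, the D3(BJ) dispersion term lowers the barrier, counted from the reactant at its lowest located minimum, by 3.0 kcal/mol. On the same geometries, the next level in the series has a barrier in electronic energy above the reactant at its lowest located minimum at B3LYP/def2-SVP//B3LYP-D3(BJ)/def2-SVP in the gas phase that comes to 39.6 kcal/mol. Then comes the level with the other basis set, with a barrier in electronic energy above the reactant at its lowest located minimum at B3LYP/6-31G(d)//B3LYP-D3(BJ)/def2-SVP in the gas phase that comes to 39.6 kcal/mol. As for the shift, in electronic energy in the gas phase, the change from B3LYP-D3(BJ)/def2-SVP to B3LYP/6-31G(d)//B3LYP-D3(BJ)/def2-SVP raises the barrier, counted from the reactant at its lowest located minimum, by 3.1 kcal/mol.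

Two levels remain, again taken on the same geometries. One of them has a barrier in electronic energy above the reactant at its lowest located minimum at ωB97X-D/def2-SVP//B3LYP-D3(BJ)/def2-SVP in the gas phase that comes to 42.7 kcal/mol, and in electronic energy in the gas phase, the change from B3LYP-D3(BJ)/def2-SVP to ωB97X-D/def2-SVP//B3LYP-D3(BJ)/def2-SVP raises the barrier, counted from the reactant at its lowest located minimum, by 6.1 kcal/mol. The reaction energy there appears as a 0.0 kcal/mol reaction energy in electronic energy between the separate, relaxed molecules of the two sides at ωB97X-D/def2-SVP//B3LYP-D3(BJ)/def2-SVP in the gas phase. The other of the two has a barrier in electronic energy above the reactant at its lowest located minimum at ωB97M-V/def2-TZVP//B3LYP-D3(BJ)/def2-SVP in the gas phase that comes to 41.9 kcal/mol. Against the level of the geometries, in electronic energy in the gas phase, the change from B3LYP-D3(BJ)/def2-SVP to ωB97M-V/def2-TZVP//B3LYP-D3(BJ)/def2-SVP raises the barrier, counted from the reactant at its lowest located minimum, by 5.4 kcal/mol.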